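Student: How high is the barrier of this step, when one saddle point can be quoted as several different numbers?

Tutor: Start with the drawing: `FC(F)[C:6]#[N+:3][S-:9].C[C:1](C)=[CH:2]CC#N>>C[C:1]1(C)[S:9][N:3]=[C:6](C(F)F)[C@H:2]1CC#N`. In the first molecule, C6 carries the difluoromethyl group and is joined to N3, which is joined to S9. In the second molecule, C1 carries two methyl groups, and C2 carries a hydrogen and the cyanomethyl group. Two bonds form, C6-C2 and S9-C1, while C2-C1 drops to a single bond and C6-N3 drops from a triple to a double bond. The product ring has five atoms.

As drawn, from left to right, this step is a 1,3-dipolar cycloaddition of a nitrile sulfide to an alkene.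

From the structures, the forecaster reasoned that the difluoromethyl group would withdraw electron density from the dipole and should lower the barrier. The methyl groups and the cyanomethyl group were expected to work against that, since pulling the alkene out of its plane should cost energy. The forecaster judged the dipole to be high in energy from the start, and it reasoned that this should ease the barrier as well. For the reaction energy, the forecaster reasoned that two pi bonds would be traded for a carbon-carbon and a carbon-sulfur sigma bond. It expected the loss of the charge-separated dipole to outweigh the weakness of the carbon-sulfur bond.

Now for numbers, and first the convention: the level is ωB97M-V/def2-TZVP//B3LYP-D3(BJ)/def2-SVP in the gas phase and the energies are given in electronic energy, unless something else is named; a barrier is counted from the separated molecules. The calculation finds a 6.9 kcal/mol barrier in electronic energy above the separated molecules at ωB97M-V/def2-TZVP//B3LYP-D3(BJ)/def2-SVP in the gas phase. The blind forecast of 11.0 kcal/mol for the barrier in electronic energy above the separated molecules at ωB97M-V/def2-TZVP//B3LYP-D3(BJ)/def2-SVP in the gas phase lies 4.1 kcal/mol over the calculated value.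

Each kind of energy gives the same saddle point another number, so let us go through them in turn. Zero-point energy is the vibrational energy that a molecule keeps even at absolute zero. With that term included, the step has a 7.7 kcal/mol barrier in electronic energy with zero-point energy above the separated molecules at ωB97M-V/def2-TZVP//B3LYP-D3(BJ)/def2-SVP in the gas phase. Enthalpy is next, with a 7.3 kcal/mol barrier in enthalpy above the separated molecules at ωB97M-V/def2-TZVP//B3LYP-D3(BJ)/def2-SVP in the gas phase. Free energy brings a 21.8 kcal/mol barrier in free energy (harmonic, 1 atm) above the separated molecules at ωB97M-V/def2-TZVP//B3LYP-D3(BJ)/def2-SVP in the gas phase. Put as a shift, going from electronic energy to free energy (harmonic, 1 atm) at B3LYP-D3(BJ)/def2-SVP in the gas phase raises the barrier, counted from the separated molecules, by 14.9 kcal/mol. A different treatment of the low modes leads to a 22.0 kcal/mol barrier in free energy (low modes after Grimme, 1 atm) above the separated molecules at ωB97M-V/def2-TZVP//B3LYP-D3(BJ)/def2-SVP in the gas phase. Back with the harmonic treatment, the other standard state brings a 19.9 kcal/mol barrier in free energy (harmonic, 1 M) above the separated molecules at ωB97M-V/def2-TZVP//B3LYP-D3(BJ)/def2-SVP in the gas phase. Both changes at once bring a 20.1 kcal/mol barrier in free energy (low modes after Grimme, 1 M) above the separated molecules at ωB97M-V/def2-TZVP//B3LYP-D3(BJ)/def2-SVP in the gas phase.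

Where does the step lead? The path has a -52.3 kcal/mol reaction energy in electronic energy between the minima at the two ends of the path at ωB97M-V/def2-TZVP//B3LYP-D3(BJ)/def2-SVP in the gas phase. The geometry method gives a -42.4 kcal/mol reaction energy in electronic energy between the minima at the two ends of the path at B3LYP-D3(BJ)/def2-SVP in the gas phase. The two sides have a -60.6 kcal/mol reaction energy in electronic energy between the separate, relaxed molecules of the two sides at ωB97M-V/def2-TZVP//B3LYP-D3(BJ)/def2-SVP in the gas phase. For the whole step, the blind forecast of -46.0 kcal/mol for the reaction energy in electronic energy between the separate, relaxed molecules of the two sides at ωB97M-V/def2-TZVP//B3LYP-D3(BJ)/def2-SVP in the gas phase lies 14.6 kcal/mol over the calculated value.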